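What could the forecaster see, and what could it not? It saw the two molecules as drawn and the bonds that change; it saw no energy and no length from any calculation. The drawing is all a reader has here too: `c1(ccc(-n2c(c(Oc3ccc(cc3)OC)c([C@@]([NH2+:8]CCC)(OCC(F)(F)F)[O-:7])cn2)=O)cc1)C(C)C.[O:9]=[c:1]1[nH:3]cccc1>>[OH:7][C@](c1c(Oc2ccc(OC)cc2)c(=O)n(-c2ccc(cc2)C(C)C)nc1)([NH:8]CCC)OCC(F)(F)F.[n:3]1[c:1](cccc1)[OH:9]`. What happens here is a proton relay via 2-pyridone that turns a zwitterionic tetrahedral adduct into the neutral form.

What can be read off the left side? In the substrate N8 carries a positive formal charge and O7 a negative one, and both stand on the same tetrahedral carbon. That carbon also bears a trifluoroethoxy group and a six-membered ring with two adjacent nitrogens. The pyridone carries H3 on N3, and O9 is its carbonyl oxygen on C1. On the right side the former H3 sits on O7 and the former H8 sits on O9, and neither molecule carries a formal charge. Two bonds form, O7-H3 and H8-O9, and two break, N8-H8 and N3-H3.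

Three things have to be known: the height of the barrier, the length of N8-H8 at the saddle point, and the length of H8-O9 there. What could be said of them from the structures alone?

The forecaster reasoned that the charge separation in the substrate would be poorly supported, with only the contacts to the pyridone to screen it. The forecaster argued that collapse to a neutral species should be strongly downhill. The forecaster judged O7 a very strong base that should hold H3 tightly, and it expected the transfer of H8 to run behind that of H3. The forecaster assumed a preorganised pair of molecules, and it expected the main cost to be the reorganisation that shortens the distance from N8 to O9. The forecaster inferred its value for the barrier from that driving force and that preorganisation. The forecaster pictured an early transition state, and it expected H8 to belong to N8 there, with that bond stretched moderately beyond a normal length. H8-O9 should be long at that point.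

Before any height can be named, the ground has to be fixed: barriers start from the starting minimum, as gas-phase electronic energy, except where stated; at the start of the path the molecules lie together as a single complex. Both energies and geometries were taken from the neural network potential OrbMol v2.

How do the two sides compare? The computation returns a reaction energy of -2.3 kcal/mol between the path's two minima, where the products lie together as one complex. At this level, and between those minima, the collapse is less downhill than the forecaster expected. And how high is the step between them? The step has a barrier of 4.6 kcal/mol. The blind forecast of 3.0 kcal/mol for the barrier came out 1.6 kcal/mol too low. The barrier is that of one initial conformer.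

Next comes the saddle point itself, and a length alone does not say how much of a bond remains. Bond orders are Wiberg values, computed with GFN2-xTB. What remains on the two oxygens? There the calculation returns O7-H3 with a bond order of 0.50 at the transition state and H8-O9 with a bond order of 0.22. And on the two nitrogens? Here the same structure has N3-H3 with a bond order of 0.37 and N8-H8 with a bond order of 0.66. The carbonyl group of the pyridone needs a look as well, and it comes out with O9-C1 with a bond order of 1.37.

What of H3, the proton that moves from N3 to O7? The computed geometries set N3-H3 measuring 1.05 Å at the reactant end beside N3-H3 measuring 1.34 Å at the transition state. For its new bond they give O7-H3 measuring 1.16 Å in the transition state and O7-H3 measuring 0.99 Å at the path's product end.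

Now H8, and the bond that breaks at N8. The optimised structures have N8-H8 measuring 1.05 Å at the path's reactant end and N8-H8 measuring 1.12 Å in the transition state. The forecast of 1.15 Å for N8-H8 lay 0.03 Å too long.

One bond remains to be measured, the new one on O9. In the calculation it shows H8-O9 measuring 1.00 Å in the path's last minimum and H8-O9 measuring 1.44 Å in the transition structure. The guess of 1.40 Å for H8-O9 was 0.04 Å too short. The potential approximates ωB97M-V with def2-TZVPD. To agree with DFT on like steps, the energy of the saddle point was lowered by three tenths of a kcal/mol.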